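At the reactant end of the path stands an open chain, `FC(F)(F)[C:6](=[N+:2]=[N-:5])/[CH:1]=[N:8]/C(F)(F)F`. Reading it from the left, C6 carries a trifluoromethyl group and is doubly bonded to N2, which is in turn doubly bonded to the terminal N5; formally N2 bears the positive charge and N5 the negative one. C6 is also joined by a single bond to C1, a carbon with one hydrogen, and C1 is doubly bonded to N8, which carries the second trifluoromethyl group. The whole change is drawn as `FC(F)(F)[C:6](=[N+:2]=[N-:5])/[CH:1]=[N:8]/C(F)(F)F>>FC(F)(F)[c:6]1[n:2][n:5][n:8](C(F)(F)F)[cH:1]1`. As drawn, from left to right, this step is a ring closure of an alpha-diazoimine to a 1,2,3-triazole. The product, `FC(F)(F)[c:6]1[cH:1][n:8](C(F)(F)F)[n:5][n:2]1`, holds a five-membered ring. That ring runs through C6, N2, N5, N8 and C1, and each trifluoromethyl group stays on the atom that carried it in the chain, C6 and N8. One new bond is drawn, and it closes the ring: N8-N5 forms. In the same step N8-C1 and C6-N2 drop to single bonds and C1-C6 rises to a double bond. What the drawing leaves open is the course of these changes along the path: where the energy maximum stands, how high it is, and how far N8-N5 has come there.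

Two conventions apply to all that comes next. What follows is electronic energy at B3LYP-D3(BJ)/def2-SVP in the gas phase, with each barrier counted from the minimum at the reactant end of the path, wherever nothing else is named, and bond orders are Wiberg bond orders in the IAO basis. Along the path the bonds change in one stage. The bond to follow is N8-N5, the one drawn as new. How long is N8-N5 near the start of the stretch in which the bonds change, and at what energy? Once 1% of the stretch of the path in which the bonds change lies behind, the electronic energy at B3LYP-D3(BJ)/def2-SVP in the gas phase has come to 6.2 kcal/mol above the minimum at the reactant end of the path; N8-N5 measures 2.59 Å (bond order 0.12).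

Where does the transition state lie? The transition state comes at 44% of the stretch of the path in which the bonds change. How high does it stand? The calculation finds an 8.9 kcal/mol barrier at B3LYP-D3(BJ)/def2-SVP in the gas phase, in electronic energy, above the minimum at the reactant end of the path, set beside a 10.9 kcal/mol barrier at ωB97M-V/def2-TZVP//B3LYP-D3(BJ)/def2-SVP in the gas phase, in electronic energy, above the minimum at the reactant end of the path. Is that position early or late for the forming bond N8-N5? Early or late is judged here by the bond order: the forming bond has come 30% of its way at the transition state (early under 40%, late over 60%), which makes it early; the place on the way, in per cent of the stretch, is a second measure. By what point of the stretch has N8-N5 reached the midpoint of its change? N8-N5 has made half of its change by 63% of the stretch of the path in which the bonds change.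

Look once more at N8-N5. Once 100% of the stretch of the path in which the bonds change lies behind, the electronic energy at B3LYP-D3(BJ)/def2-SVP in the gas phase has come to 5.3 kcal/mol below the minimum at the reactant end of the path; N8-N5 measures 1.42 Å (bond order 1.13). At 100% of that stretch the path is not yet at its end: the energy there lies 5.2 kcal/mol above the minimum at the product end of the path. The step carries a reaction energy of -10.5 kcal/mol at B3LYP-D3(BJ)/def2-SVP in the gas phase, in electronic energy, between the minima at the two ends of the path.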